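`CC(C)C[C:1]#[N+:2][N-:7][C:8](C)=[CH2:6]`

Trust nothing yet; read the drawing. C1 carries an isobutyl group and stands in a triple bond to N2, which bears the formal positive charge. N2 is bonded to N7, which bears the formal negative charge. N7 in turn is bonded to C8, and C8 carries a methyl group and a double bond to the methylene end C6. C1, N2 and N7 hold no hydrogen, and C6 holds two. The reaction as drawn is `CC(C)C[C:1]#[N+:2][N-:7][C:8](C)=[CH2:6]>>CC(C)C[C:1]1=[N:2][N:7]=[C:8](C)[CH2:6]1`. As drawn, from left to right, this step is a 1,5-electrocyclisation of an N-vinyl nitrile imine.

Which bonds does the drawing change? One bond forms, C1-C6, and nothing breaks. The product holds a five-membered ring. N7-C8 rises to a double bond and C8-C6 drops to a single bond. C1-N2 stands triple on the left and double on the right. The formal charges are gone on the right.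

That much the structures say. They leave open how far apart C1 and C6 stand, where the transition state lies and what the climb costs, and each of these claims needs a number behind it. For those numbers, here the level is B3LYP-D3(BJ)/def2-SVP in the gas phase, energies are told in electronic energy and a barrier is measured from the minimum at the reactant end of the path, save where something else is named. Throughout, by bond order is meant the Wiberg bond order in the IAO basis.

Start with C1 and C6, the two atoms of the new bond. How long is C1-C6 at the opening of the stretch in which the bonds change? In the calculation, 2% into the stretch of the path in which the bonds change, the electronic energy at B3LYP-D3(BJ)/def2-SVP in the gas phase stands at 13.3 kcal/mol above the minimum at the reactant end of the path; C1-C6 is 2.68 Å long (bond order 0.13).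

C6 is the methylene end, and C1 is the carbon with the isobutyl group. Where on the stretch does the transition state lie? The transition state is reached at 30% of the stretch of the path in which the bonds change. How far has C1-C6 come at that point? Early or late is judged here by the bond order: the forming bond has come 26% of its way at the transition state (early under 40%, late over 60%), which makes it early; the place on the way, in per cent of the stretch, is a second measure. The path has a single stage.

And what does the transition state cost? The calculation finds a barrier that comes to 17.8 kcal/mol in electronic energy above the minimum at the reactant end of the path at B3LYP-D3(BJ)/def2-SVP in the gas phase. Beside it stands a barrier that comes to 14.8 kcal/mol in electronic energy above the minimum at the reactant end of the path at ωB97M-V/def2-TZVP//B3LYP-D3(BJ)/def2-SVP in the gas phase.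

By what point has C1-C6 made half of its change? C1-C6 has made half of its change by 48% of the stretch of the path in which the bonds change. How long is C1-C6 at the close of the stretch? 98% into the stretch of the path in which the bonds change, the electronic energy at B3LYP-D3(BJ)/def2-SVP in the gas phase stands at 24.9 kcal/mol below the minimum at the reactant end of the path; C1-C6 is 1.66 Å long (bond order 0.95). The path goes on beyond the point at 98% of that stretch: the energy there is still 14.0 kcal/mol above the minimum at the product end of the path. The step carries a reaction energy of -38.9 kcal/mol in electronic energy between the minima at the two ends of the path at B3LYP-D3(BJ)/def2-SVP in the gas phase. This step's reaction energy is better taken from ωB97M-V/def2-TZVP, which on the same geometries gives -49.8 kcal/mol.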